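The reaction `CCC/[N:2]=[C:6](\C)[O:5][c:9]1ccccc1>>CCC[N:2]([C:6](C)=[O:5])[c:9]1ccccc1` has four reacting atoms, and the groups on them can be read off as drawn. N2 bears a propyl group, joined through its methylene end, and has C6 as its one other neighbour. C6 bears a methyl group. O5 links C6 to C9, and C9 is a carbon atom of a phenyl ring. The step drawn here, read from left to right, is a Chapman rearrangement.

The reactant is an aryl imidate, a neutral molecule with no formal charge on any atom. The phenyl ring has six carbon atoms and no further substituent. The four reacting atoms make up an unbranched chain, N2, C6, O5, C9, with a double bond at the N2 end and single bonds along the rest. Reactant and product are isomers, and no hydrogen atom takes part in any bond that changes. The propyl group, the methyl group and the phenyl ring each keep their internal bonds. C6 has three neighbours in both structures: N2, O5 and the methyl carbon.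

One bond forms, one bond breaks, and two bonds change order. C9-N2 forms and joins the two ends of the chain. C9-O5 breaks. O5-C6 rises to a double bond, and C6-N2 drops to a single bond. The product is an amide: new in it are the C9-N2 bond and the carbonyl group at C6, N2 now bears the propyl group, the phenyl ring and C6, and O5 is bonded to C6 alone.

In this class one molecule passes through the saddle point; level, geometries and harmonic frequencies: B3LYP-D3(BJ)/def2-SVP, gas phase; both barriers count from the reactant at its lowest located minimum. Added here is the change in zero-point energy, the energy that a molecule's vibrations keep even at absolute zero. This reaction's barrier: 40.8 kcal/mol in electronic energy, 39.2 kcal/mol with zero-point energy; the correction is -1.6 kcal/mol. In the 127 reactions counted for this class the median correction is -1.7 kcal/mol, four in five from -1.9 kcal/mol to -1.4 kcal/mol. A margin of 0.3 kcal/mol around the electronic barrier less 1.7 kcal/mol took in at least four in five of these reactions: keep it for a further reaction. For this reaction the median correction gives 39.1 kcal/mol, the computed barrier 39.2 kcal/mol: a gap of 0.1 kcal/mol, inside the margin.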